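The ring of atoms in which the bonds change can be read from the reaction as drawn, `C/[N+:8]([O-:5])=[CH:9]/c1cccc(Cl)c1.c1cc([C:4]#[CH:2])co1>>C[N:8]1[O:5][CH:2]=[C:4](c2ccoc2)[C@H:9]1c1cccc(Cl)c1`. As drawn, from left to right, this step is a 1,3-dipolar cycloaddition of a nitrone to an alkyne. At the transition state the reacting atoms N8, O5, C2, C4 and C9 form a ring of five atoms. On the left, N8 carries a methyl group and O5 and is joined to C9, which bears a chlorophenyl group. In the alkyne, C4 bears the furan ring and C2 is the terminal carbon with its hydrogen. Two bonds form, C9-C4 and O5-C2. In the same step C9-N8 drops to a single bond, and C4-C2, drawn triple on the left, is drawn double on the right.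

The saddle point and the minima on both sides were optimised at B3LYP-D3(BJ)/def2-SVP in the gas phase, and every other level named here is a single point on those structures. How high is the barrier to closing this ring, and how far does the number differ from level to level? What does the reaction energy come to at each level? Here the level is B3LYP-D3(BJ)/def2-SVP in the gas phase, energies are told in electronic energy and a barrier is measured from the separated molecules, save where something else is named.

The optimised structures themselves give a 10.5 kcal/mol barrier above the separated molecules, in electronic energy at B3LYP-D3(BJ)/def2-SVP in the gas phase. The drawn step carries a reaction energy of -45.3 kcal/mol between the separate, relaxed molecules of the two sides, in electronic energy at B3LYP-D3(BJ)/def2-SVP in the gas phase.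

One further level uses the basis set of the geometry's own level, and its single point returns a 9.1 kcal/mol barrier above the separated molecules, in electronic energy at PBE0-D3(BJ)/def2-SVP//B3LYP-D3(BJ)/def2-SVP in the gas phase. For the whole step the same calculation has a reaction energy of -52.7 kcal/mol between the separate, relaxed molecules of the two sides, in electronic energy at PBE0-D3(BJ)/def2-SVP//B3LYP-D3(BJ)/def2-SVP in the gas phase. Set against B3LYP-D3(BJ)/def2-SVP, PBE0-D3(BJ)/def2-SVP//B3LYP-D3(BJ)/def2-SVP lowers the barrier, counted from the separated molecules, by 1.4 kcal/mol; both barriers are in electronic energy in the gas phase.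

Two levels share another basis set. The single point at one of them yields a 21.0 kcal/mol barrier above the separated molecules, in electronic energy at B3LYP/6-31G(d)//B3LYP-D3(BJ)/def2-SVP in the gas phase. Its figure for the whole step is a reaction energy of -37.8 kcal/mol between the separate, relaxed molecules of the two sides, in electronic energy at B3LYP/6-31G(d)//B3LYP-D3(BJ)/def2-SVP in the gas phase. Set against B3LYP-D3(BJ)/def2-SVP, B3LYP/6-31G(d)//B3LYP-D3(BJ)/def2-SVP raises the barrier, counted from the separated molecules, by 10.5 kcal/mol; both barriers are in electronic energy in the gas phase. The other member of this pair yields a 12.3 kcal/mol barrier above the separated molecules, in electronic energy at M06-2X/6-31G(d)//B3LYP-D3(BJ)/def2-SVP in the gas phase. For the whole step it has a reaction energy of -51.1 kcal/mol between the separate, relaxed molecules of the two sides, in electronic energy at M06-2X/6-31G(d)//B3LYP-D3(BJ)/def2-SVP in the gas phase. Set against B3LYP-D3(BJ)/def2-SVP, M06-2X/6-31G(d)//B3LYP-D3(BJ)/def2-SVP raises the barrier, counted from the separated molecules, by 1.8 kcal/mol; both barriers are in electronic energy in the gas phase.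

The remaining two levels share a third basis set. One of them returns a 17.9 kcal/mol barrier above the separated molecules, in electronic energy at ωB97X-D/def2-TZVP//B3LYP-D3(BJ)/def2-SVP in the gas phase. The whole step there comes to a reaction energy of -45.1 kcal/mol between the separate, relaxed molecules of the two sides, in electronic energy at ωB97X-D/def2-TZVP//B3LYP-D3(BJ)/def2-SVP in the gas phase. Set against B3LYP-D3(BJ)/def2-SVP, ωB97X-D/def2-TZVP//B3LYP-D3(BJ)/def2-SVP raises the barrier, counted from the separated molecules, by 7.4 kcal/mol; both barriers are in electronic energy in the gas phase. The last level returns a 15.0 kcal/mol barrier above the separated molecules, in electronic energy at ωB97M-V/def2-TZVP//B3LYP-D3(BJ)/def2-SVP in the gas phase. The step itself stands at a reaction energy of -47.3 kcal/mol between the separate, relaxed molecules of the two sides, in electronic energy at ωB97M-V/def2-TZVP//B3LYP-D3(BJ)/def2-SVP in the gas phase. Set against B3LYP-D3(BJ)/def2-SVP, ωB97M-V/def2-TZVP//B3LYP-D3(BJ)/def2-SVP raises the barrier, counted from the separated molecules, by 4.5 kcal/mol; both barriers are in electronic energy in the gas phase.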